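`[CH2:7]=[O+:3][O-:8].O=C1CCC[CH:4]=[C:2]1F`

Two bonds have to be made, C7-C2 and O8-C4. Nothing is broken outright. The two reacting molecules are `[CH2:7]=[O+:3][O-:8]` and `O=C1CCC[CH:4]=[C:2]1F`, and the product is `O=C1CCC[C@@H:4]2[O:8][O:3][CH2:7][C@:2]12F`.

What can be read off the drawings? In the three-atom partner C7 is a methylene end, doubly bonded to O3, which bears a formal positive charge. O3 is singly bonded to O8, which bears the negative charge. In the ring partner C2 carries the fluorine and stands next to the carbonyl carbon, while C4 carries a hydrogen and is joined to the chain of methylene groups. C2 and C4 share a double bond.

What becomes of the old bonds? C7-O3 drops to a single bond. C2-C4 drops to a single bond as well. The atoms C7, O3, O8, C4 and C2 end up in a new five-membered ring, fused to the six-membered carbocycle already present in the drawn enone. The oxygen-oxygen link stays in place, so the product holds a peroxide unit inside that new ring. The calculated transition state has the endo shape.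

Three things are open. How do the two new bonds stand at points along the way? Where on the path does the top of the energy profile lie, and how high is it? Do the two new bonds change together or one after the other?

Two conventions come in now. On the energies, what follows is electronic energy at B3LYP-D3(BJ)/def2-SVP in the gas phase wherever nothing else is named, with each barrier counted from the complex of the two partners. On the bonds, bond orders are Wiberg bond orders in the IAO basis.

The thing to look at on the way toward the top is the pair of gaps, carbon to carbon on one side and oxygen to carbon on the other. In the calculation, at 25% of the stretch of the path in which the bonds change the electronic energy at B3LYP-D3(BJ)/def2-SVP in the gas phase is 1.8 kcal/mol above the complex of the two partners, with C7-C2 at 2.46 Å (bond order 0.18), O8-C4 at 2.27 Å (0.22).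

Where is the top itself? According to the computed path, the transition state comes at 27% of the stretch of the path in which the bonds change.

How high is it? The climb comes out as a 1.9 kcal/mol barrier in electronic energy above the complex of the two partners at B3LYP-D3(BJ)/def2-SVP in the gas phase. A second level on the same geometry gives a 3.5 kcal/mol barrier in electronic energy above the complex of the two partners at ωB97M-V/def2-TZVP//B3LYP-D3(BJ)/def2-SVP in the gas phase.

Beyond the top, the same two gaps are worth a second look, along with the energy relative to the starting complex. Here at 51% of the stretch of the path in which the bonds change the electronic energy at B3LYP-D3(BJ)/def2-SVP in the gas phase is 2.5 kcal/mol below the complex of the two partners, with C7-C2 at 2.16 Å (bond order 0.45), O8-C4 at 2.01 Å (0.49).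

That leaves the question of sequence between the carbon-carbon and the oxygen-carbon bond. On this the calculation finds that along the path O8-C4 and C7-C2 change together.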